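The bonds to be made and broken can be read from the drawn step `CC(C)C[C:7]1([N+:6](=[O:4])[O-:9])CC[CH2:1]1>>CC(C)C[C:7]1=[CH:1]CC1.[N:6](=[O:4])[OH:9]`: H1-O9 forms, while H1-C1 and C7-N6 break. The nitro group is bonded to C7, a carbon of a four-membered ring that also carries a branched alkyl chain. C1 is the ring neighbour of C7 and holds H1. O9 is the nitro oxygen with the formal negative charge, and H1 ends up bonded to it. C1-C7 rises to a double bond, so the four-membered ring remains and now contains an alkene, while N6 departs with O4, O9 and H1 as one molecule. The step drawn here, read from left to right, is a five-centre loss of nitrous acid from a nitroalkane.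

The saddle point and the minima on both sides were optimised at B3LYP-D3(BJ)/def2-SVP in the gas phase, and every other level named below is a single point on those geometries. How high does the saddle point stand above the reactant, what energy separates the two sides, and how far do these numbers differ from one level to the next? The setting, unless another is named: electronic energy, B3LYP-D3(BJ)/def2-SVP, the gas phase, with a barrier measured from the reactant at its lowest located minimum. For the optimised structures, the calculation gives a barrier that comes to 47.1 kcal/mol above the reactant at its lowest located minimum, in electronic energy at B3LYP-D3(BJ)/def2-SVP in the gas phase. Between the two sides stands a reaction energy of 31.1 kcal/mol between the separate, relaxed molecules of the two sides, in electronic energy at B3LYP-D3(BJ)/def2-SVP in the gas phase.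

The single points begin with two levels that share a basis set, B3LYP/6-31G(d) and B3LYP-D3(BJ)/6-31G(d). The former comes with a barrier that comes to 47.3 kcal/mol above the reactant at its lowest located minimum, in electronic energy at B3LYP/6-31G(d)//B3LYP-D3(BJ)/def2-SVP in the gas phase. The two sides are separated there by a reaction energy of 24.4 kcal/mol between the separate, relaxed molecules of the two sides, in electronic energy at B3LYP/6-31G(d)//B3LYP-D3(BJ)/def2-SVP in the gas phase. Going from B3LYP-D3(BJ)/def2-SVP to B3LYP/6-31G(d)//B3LYP-D3(BJ)/def2-SVP, in electronic energy in the gas phase, moves the barrier, counted from the reactant at its lowest located minimum, by 0.2 kcal/mol: the two values count as about the same. The second of the pair has a barrier that comes to 48.5 kcal/mol above the reactant at its lowest located minimum, in electronic energy at B3LYP-D3(BJ)/6-31G(d)//B3LYP-D3(BJ)/def2-SVP in the gas phase. For the two sides it brings a reaction energy of 30.9 kcal/mol between the separate, relaxed molecules of the two sides, in electronic energy at B3LYP-D3(BJ)/6-31G(d)//B3LYP-D3(BJ)/def2-SVP in the gas phase. Going from B3LYP-D3(BJ)/def2-SVP to B3LYP-D3(BJ)/6-31G(d)//B3LYP-D3(BJ)/def2-SVP, in electronic energy in the gas phase, raises the barrier, counted from the reactant at its lowest located minimum, by 1.4 kcal/mol.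

The next level, ωB97X-D/def2-SVP, keeps the basis set of the geometry's own level. How high is the saddle point there? The answer is a barrier that comes to 52.0 kcal/mol above the reactant at its lowest located minimum, in electronic energy at ωB97X-D/def2-SVP//B3LYP-D3(BJ)/def2-SVP in the gas phase. The two sides show a reaction energy of 33.2 kcal/mol between the separate, relaxed molecules of the two sides, in electronic energy at ωB97X-D/def2-SVP//B3LYP-D3(BJ)/def2-SVP in the gas phase. Going from B3LYP-D3(BJ)/def2-SVP to ωB97X-D/def2-SVP//B3LYP-D3(BJ)/def2-SVP, in electronic energy in the gas phase, raises the barrier, counted from the reactant at its lowest located minimum, by 4.9 kcal/mol. Another basis set on the same name gives ωB97X-D/6-311+G(d,p), which has a barrier that comes to 49.7 kcal/mol above the reactant at its lowest located minimum, in electronic energy at ωB97X-D/6-311+G(d,p)//B3LYP-D3(BJ)/def2-SVP in the gas phase. Its figure for the two sides is a reaction energy of 29.1 kcal/mol between the separate, relaxed molecules of the two sides, in electronic energy at ωB97X-D/6-311+G(d,p)//B3LYP-D3(BJ)/def2-SVP in the gas phase. Going from B3LYP-D3(BJ)/def2-SVP to ωB97X-D/6-311+G(d,p)//B3LYP-D3(BJ)/def2-SVP, in electronic energy in the gas phase, raises the barrier, counted from the reactant at its lowest located minimum, by 2.6 kcal/mol.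

One level remains, M06-2X/def2-TZVP. The saddle point there has a barrier that comes to 51.3 kcal/mol above the reactant at its lowest located minimum, in electronic energy at M06-2X/def2-TZVP//B3LYP-D3(BJ)/def2-SVP in the gas phase. The two sides come with a reaction energy of 26.2 kcal/mol between the separate, relaxed molecules of the two sides, in electronic energy at M06-2X/def2-TZVP//B3LYP-D3(BJ)/def2-SVP in the gas phase. Going from B3LYP-D3(BJ)/def2-SVP to M06-2X/def2-TZVP//B3LYP-D3(BJ)/def2-SVP, in electronic energy in the gas phase, raises the barrier, counted from the reactant at its lowest located minimum, by 4.2 kcal/mol.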